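`COC(=O)[C:3]1=[CH:8][CH:9]=[CH:7][CH2:10][S:5](=O)(=O)[CH2:4]1`

In the seven-membered ring of the reactant, the sulfonyl sulfur S5 carries two oxygen atoms and is bonded to two methylene carbons, C4 and C10. C4 is attached on its other side to C3, a ring alkene carbon that bears the methyl ester group. C10 is attached to C7, a carbon of the other ring double bond. The double bonds are drawn at C8-C3 and C7-C9, with the single bond C9-C8 between them, and C8, C9 and C7 each bear one hydrogen. The reaction as drawn is `COC(=O)[C:3]1=[CH:8][CH:9]=[CH:7][CH2:10][S:5](=O)(=O)[CH2:4]1>>COC(=O)[C:3](/[CH:8]=[CH:9]\[CH:7]=[CH2:10])=[CH2:4].O=[S:5]=O`. As drawn, from left to right, this step is a cheletropic loss of sulfur dioxide from a 2,7-dihydrothiepine 1,1-dioxide to a hexa-1,3,5-triene whose middle double bond is cis along the chain. Both carbon-sulfur bonds, C10-S5 and C4-S5, break, and S5 leaves with its two oxygen atoms as `O=S=O`. C3-C4 rises to a double bond, C9-C8 rises to a double bond and C10-C7 rises to a double bond, while C8-C3 drops to a single bond and C7-C9 drops to a single bond. In the open chain `[CH2:10]=[CH:7]/[CH:9]=[CH:8]\[C:3](=[CH2:4])C(=O)OC`, C4 and C10 are methylene ends, and C3 bears the ester group beside C4. Electronic energies in the gas phase, barriers from the reactant at its lowest located minimum; both levels on geometries from B3LYP-D3(BJ)/def2-SVP. This step's barrier reads 21.0 kcal/mol at B3LYP-D3(BJ)/def2-SVP and 26.2 kcal/mol at B3LYP-D3(BJ)/def2-TZVP, a move by +5.2 kcal/mol. Eight of ten of the 109 steps of its class computed alike show a move between +4.3 kcal/mol and +5.3 kcal/mol, with a median of +4.9 kcal/mol: this step lies inside that span. To estimate the barrier at B3LYP-D3(BJ)/def2-TZVP of a next step computed alike, take its barrier at B3LYP-D3(BJ)/def2-SVP, add the median of the class and keep 0.6 kcal/mol as allowance; eight of ten or more of the counted steps lay inside. With nothing added this step's barriers at B3LYP-D3(BJ)/def2-SVP and at B3LYP-D3(BJ)/def2-TZVP lie 5.2 kcal/mol apart; with the median added the sum reads 25.9 kcal/mol and misses by 0.3 kcal/mol: within the allowance. The 109 steps counted include this step. With the geometries unchanged, a better level, ωB97M-V/def2-TZVP, gives this step a barrier of 37.7 kcal/mol.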